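Look at the reaction as drawn for the isobutyl member: `CC(C)Cc1cn[c:5]([O:4]/[CH:9]=[N:6]/C)nc1>>CC(C)Cc1cn[c:5]([N:6](C)[CH:9]=[O:4])nc1`. Which groups sit at the reacting atoms? C5 is the pyrimidine carbon between the two ring nitrogens, and it carries O4. O4 is joined to C9, a carbon with one hydrogen, and C9 is double-bonded to N6, which bears a methyl group. Across the arrow, C5-N6 forms and C5-O4 breaks, while O4-C9 rises to a double bond and C9-N6 drops to a single bond. You can see the pyrimidine move from oxygen to nitrogen.

What has been changed? Only the group on the ring carbon opposite C5, an atom that gains or loses no bond and stands next to no reacting atom. The other member carries a 3-pyridyl group there in place of the isobutyl group: `C/N=C/Oc1ncc(-c2cccnc2)cn1`.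

From the structures one would expect N6 to attack C5, as in a substitution on an electron-poor ring. The forecaster pictured negative charge passing from C5 onto the ring nitrogens and the carbon opposite. It reasoned that the 3-pyridyl group would take that charge up, and that the isobutyl group would offer no such relief. The forecaster concluded that the 3-pyridyl member would have the lower barrier. The forecaster judged that a group acting through the ring should shift the barrier by a limited amount.

What follows is electronic energy at ωB97M-V/def2-TZVP on geometries from B3LYP-D3(BJ)/def2-SVP in the gas phase, with each barrier counted from the reactant at its lowest located minimum, wherever nothing else is named. First the direction: the blind forecast that the 3-pyridyl member would have the lower barrier holds: the barrier in electronic energy above the reactant at its lowest located minimum at ωB97M-V/def2-TZVP//B3LYP-D3(BJ)/def2-SVP in the gas phase for the isobutyl member, 36.8 kcal/mol, is higher than that for the 3-pyridyl member, 34.4 kcal/mol. From one member to the other, the barrier in electronic energy above the reactant at its lowest located minimum at ωB97M-V/def2-TZVP//B3LYP-D3(BJ)/def2-SVP in the gas phase of the 3-pyridyl member lies 2.4 kcal/mol below that of the isobutyl member. And the size of that gap? The blind forecast of 2.0 kcal/mol for the gap by which the 3-pyridyl member would lie below the other, both barriers taken in electronic energy above the reactant at its lowest located minimum at ωB97M-V/def2-TZVP//B3LYP-D3(BJ)/def2-SVP in the gas phase, came out 0.4 kcal/mol too small, which counts as a hit.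

The changed group touches neither C5-N6 nor C5-O4 as drawn. What happens at those two bonds, then, and at the atoms they join? By bond order is meant the Wiberg bond order in the IAO basis, by charge the IAO charge, at B3LYP-D3(BJ)/def2-SVP. Now you can open both transition states and compare them: the two members are about the same in the mean share of their change in bond order that the two forming and breaking bonds have made, the charge on C5, the charge on O4, the charge on N6 and the synchronicity, all at the transition state. Where on the path do they stand? The transition state is central in both members. And where does the step end? The reaction energy in electronic energy between the reactant and the product, each at its lowest located minimum at ωB97M-V/def2-TZVP//B3LYP-D3(BJ)/def2-SVP in the gas phase for the isobutyl member, -23.6 kcal/mol, and that for the 3-pyridyl member, -24.2 kcal/mol, are about the same.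

Finally, you can set a second pair of barriers beside the first: the barrier in electronic energy above the reactant at its lowest located minimum at B3LYP-D3(BJ)/def2-SVP in the gas phase for the 3-pyridyl member, 33.4 kcal/mol, is lower than that for the isobutyl member, 35.3 kcal/mol.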